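`CC[CH:6]=[N+:1]=[N-:8].C[C:9]#[CH:2]>>CC[C@@H:6]1[N:1]=[N:8][CH:2]=[C:9]1C`

`CC[CH:6]=[N+:1]=[N-:8].COC[C:9]#[CH:2]>>CC[C@H:6]1[N:1]=[N:8][CH:2]=[C:9]1COC`

The pair shown is made of two reactions of a single class: each time, from left to right as drawn, a 1,3-dipolar cycloaddition of a diazo compound to an alkyne.

One swap separates the two: the methyl member has a methyl group on C9, the methoxymethyl member has a methoxymethyl group there. Left-hand side, both members: the same diazo compound, with C6 carrying an ethyl group and a hydrogen, bonded to the central nitrogen N1, which has the plus charge, and N8 at the end with the minus charge. Beside it stands the alkyne, its triple bond between C9 and C2, with C2 the terminal carbon carrying a hydrogen. Right-hand side: one neutral molecule, a ring of five atoms, with C6, N1, N8, C2 and C9 around it. New on the right: C6-C9 and N8-C2, two bonds absent from the left. As drawn, no bond is gone outright. C6-N1 drops to a single bond, and C9-C2 is a double bond on the right, where the left has a triple bond. Position of the swapped group: on the left it stands on C9, an alkyne carbon; on the right it stands on C9 as a ring carbon. So it sits directly on an atom whose bonds change. In the methoxymethyl member, the methylene carbon separates the oxygen from C9.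

Lower means further towards the negative; at 1.0 kcal/mol or less apart, two reaction energies are too close to call; reactants and products keep the structures optimised at B3LYP-D3(BJ)/def2-SVP, at whichever level their energy is computed; a reaction energy is, for both members, the difference between the separate, relaxed molecules of the two sides, left-hand side subtracted from right-hand side; the four reaction energies are electronic energies, computed for the gas phase.

The reaction energies at M06-2X/def2-TZVP are -53.5 kcal/mol (the methyl member) and -55.5 kcal/mol (the methoxymethyl member); the methoxymethyl member's reaction energy is the lower of the two, by 2.0 kcal/mol.

For the reaction energy at ωB97M-V/def2-TZVP the calculation returns -58.1 kcal/mol for the methyl member and -60.3 kcal/mol for the methoxymethyl member: the methoxymethyl member is lower in reaction energy by 2.2 kcal/mol.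

The methoxymethyl member's reaction energy less the methyl member's equals the energy of an exchange on paper, in which the methoxymethyl member's reaction runs forwards and the methyl member's backwards.

The step from M06-2X/def2-TZVP to ωB97M-V/def2-TZVP changes the reaction energy of the methyl member by -4.6 kcal/mol and that of the methoxymethyl member by -4.8 kcal/mol; that takes the difference from -2.0 kcal/mol to -2.2 kcal/mol: a change of 0.2 kcal/mol.

From 491 reactions of this class 566 pairs were formed and counted: 0.4 kcal/mol is the median size of a difference's change, 5.2 kcal/mol that of a reaction energy's shift; in eight pairs out of ten the change is 0.7 kcal/mol or less; 446 pairs can be ranked at M06-2X/def2-TZVP, and at ωB97M-V/def2-TZVP the ranking is unchanged in 436, reversed in none and lost, as too close, in 10; this pair was itself counted for the class.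

Looking ahead to the next pair of this class, carry the difference at M06-2X/def2-TZVP over unchanged; eight times out of ten the difference at ωB97M-V/def2-TZVP lies within 0.7 kcal/mol of that; of the 446 ranked pairs the ranking survives in 436; for a single reaction energy the median shift is 5.2 kcal/mol: at least twice a difference's 0.4 kcal/mol; agreement between the two settings is counted; the accuracy of either level is a separate matter.

This pair: a change of 0.2 kcal/mol in the difference, within the 0.7 kcal/mol that covers eight pairs in ten; the ranking is the same both times: the methoxymethyl member lies lower at M06-2X/def2-TZVP and at ωB97M-V/def2-TZVP.

How often such an estimate holds was counted on some computed cases of the class; for further cases it may hold less often.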